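`C1COC([N+:7](=[CH2:4])[CH-:2]/[CH:1]=[CH:6]\[CH3:3])O1`

H3-C4 has to be made and H3-C3 has to be broken in `C1COC([N+:7](=[CH2:4])[CH-:2]/[CH:1]=[CH:6]\[CH3:3])O1>>C1COC([N:7]([CH3:4])/[CH:2]=[CH:1]\[CH:6]=[CH2:3])O1`.

The step drawn here, read from left to right, is a [1,6] shift of hydrogen from a methyl group, cis to the dipole on the far carbon of the vinyl group, to the methylene end of a vinyl azomethine ylide, giving an N-methyl-1-aminodiene.

What stands at the two carbons that exchange H3? In the reactant, C3 is the methyl carbon, bonded to C6 and bearing three hydrogens, H3 among them. C4 is the methylene carbon, bearing two hydrogens and doubly bonded to N7.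

What stands between them? N7 carries the formal positive charge and is bonded to C4, to C2 and to a ring carbon that lies between the two oxygen atoms of a five-membered ring. C2 carries the formal negative charge and one hydrogen, and is singly bonded to C1. C1 and C6 share a double bond and bear one hydrogen each, with C2 and C3 cis across it.

What is new in the product? The formal charges are gone, and C4 is now a methyl carbon on neutral N7. N7-C4 drops to a single bond, and so does C6-C1. C1-C2 and C3-C6 each rise to a double bond, which leaves C3 as a terminal methylene carbon.

Gas phase, electronic energies, barriers from the reactant at its lowest located minimum; the geometries come from B3LYP-D3(BJ)/def2-SVP.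

Between B3LYP/def2-SVP and B3LYP-D3(BJ)/def2-SVP this step's barrier moves by -2.4 kcal/mol: from 7.3 kcal/mol to 4.9 kcal/mol.

Computed alike, 127 steps of its class show a median move of -1.5 kcal/mol; eight of ten of those steps lie between -2.2 kcal/mol and -0.2 kcal/mol: this step lies under the lower end of that span.

Take the barrier at B3LYP/def2-SVP of a next step computed alike and add the median of its class; the barrier at B3LYP-D3(BJ)/def2-SVP should lie within 1.3 kcal/mol of that: eight of ten or more of the steps counted came within the allowance.

By themselves this step's two barriers differ by 2.4 kcal/mol; with the median added the sum reads 5.8 kcal/mol and misses by 0.9 kcal/mol: within the allowance; the allowance is the longer of the span's two sides from the median, so a step beyond the end nearer the median can still lie within the allowance.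

The 127 steps counted do not include this step.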